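`FC(F)(F)[C:6](=[NH:4])[O:7][CH2:2]/[CH:8]=[CH:9]/c1ccco1`

N4-C9 has to be made and O7-C2 has to be broken in `FC(F)(F)[C:6](=[NH:4])[O:7][CH2:2]/[CH:8]=[CH:9]/c1ccco1>>FC(F)(F)[C:6]([NH:4][C@@H:9](c1ccco1)[CH:8]=[CH2:2])=[O:7]`, but what are the two molecules, and what else changes in the drawing?

As drawn, from left to right, this step is a [3,3]-sigmatropic rearrangement of an allylic imidate to an amide (the Overman type).

Start on the left, with the imidate `[NH:4]=[C:6]([O:7][CH2:2]/[CH:8]=[CH:9]/c1ccco1)C(F)(F)F`. Its carbon C6 carries a trifluoromethyl group, a double bond to N4 and a single bond to O7. N4 bears one hydrogen. O7 is joined to C2, a methylene carbon, and C2 is joined to C8. C8 and C9 share a trans double bond, and each of them bears one hydrogen. C9 also carries a furan ring, attached through the ring carbon next to the ring oxygen. Read along the chain N4, C6, O7, C2, C8, C9: it has six atoms, with N4 and C9 at its two ends.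

On the right stands the amide `[CH2:2]=[CH:8][C@@H:9]([NH:4][C:6](=[O:7])C(F)(F)F)c1ccco1`. The new bond N4-C9 ties those two ends to each other, and the loss of O7-C2 opens the chain between the oxygen and the methylene carbon. N4-C6 drops to a single bond and C6-O7 rises to a double bond. C6 is now a carbonyl carbon, with O7 as its oxygen and N4 as the amide nitrogen. C8-C9 drops to a single bond and C2-C8 rises to a double bond. C2 is now the methylene end of a vinyl group on C9. C9 now holds four different partners: N4, C8, the furan ring and one hydrogen. It is a stereocentre, and the product is drawn as one of its two mirror forms.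

The two levels differ in how the energy is computed, not in the structures: the geometries are those of B3LYP-D3(BJ)/def2-SVP; all energies are electronic energies in the gas phase; each reaction energy is taken between the reactant and the product, each at its lowest located minimum. This step's reaction energy is -11.8 kcal/mol at B3LYP-D3(BJ)/def2-SVP and -10.3 kcal/mol at B3LYP-D3(BJ)/def2-TZVP, a shift of +1.5 kcal/mol. Within the class, over 279 counted steps, the shift has a median of +1.6 kcal/mol, eight of ten from +0.6 kcal/mol to +2.5 kcal/mol; this step, one of those counted, lies inside that span. On a further step of the class, its reaction energy at B3LYP-D3(BJ)/def2-SVP plus 1.6 kcal/mol stands for the one at B3LYP-D3(BJ)/def2-TZVP, allowing 1.0 kcal/mol, that span's farthest reach from its median; that margin is on the change of level alone. Worked on this step, -11.8 kcal/mol plus 1.6 kcal/mol makes -10.2 kcal/mol, where B3LYP-D3(BJ)/def2-TZVP gives -10.3 kcal/mol; the difference, 0.1 kcal/mol, is inside the margin.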